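Two new bonds have to be made in `CC(C)=[C:5]=[O:8].CC(C)[C:2](C)=[C:3]=O>>CC(C)=[C:5]1[O:8][C:3](=O)[C@:2]1(C)C(C)C`: C2-C5 and C3-O8. The step drawn here, read from left to right, is a [2+2] cycloaddition of two ketenes to a 4-alkylidene beta-lactone (the diketene type).

Both reactants are ketenes, and they differ in what they carry. The partner that supplies C5 and O8 is `CC(C)=[C:5]=[O:8]`. C5 is its central ketene carbon, doubly bonded on one side to O8 and on the other to a carbon that bears two methyl groups. The partner that supplies C2 and C3 is `CC(C)[C:2](C)=[C:3]=O`. Here C3 is the central ketene carbon, doubly bonded to an oxygen that has no label, and C2 is the terminal ketene carbon, which bears one methyl group and one isopropyl group.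

The two ketenes are therefore joined in unlike ways. C2-C5 is a new carbon-carbon bond from the terminal carbon of one ketene to the central carbon of the other. C3-O8 is a new carbon-oxygen bond from the central carbon of the methyl isopropyl ketene to the oxygen of the dimethyl ketene. No bond breaks outright in the drawn structures. C2-C3 drops to a single bond, and C5-O8 drops to a single bond.

The product, `CC(C)=[C:5]1[O:8][C:3](=O)[C@:2]1(C)C(C)C`, contains a four-membered ring. Read around that ring, the atoms run C2, C3, O8, C5 and back to C2. O8 now links C3 and C5 as the ring oxygen. C3 keeps its unlabelled oxygen as a carbonyl group. C5 keeps its double bond to the carbon with the two methyl groups, and that double bond now stands outside the ring as an alkylidene group. C2 ends with four carbon neighbours: C3, C5, the methyl carbon and the central carbon of the isopropyl group. It is the one stereocentre drawn in the product.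

A path was followed from the saddle point of this step down to both ends. How far have C2-C5 and C3-O8 come at that saddle point, and where does this step stand among its like?

How far a bond has come means the share that it has made of its change in Wiberg bond order between the path's two ends; energies are electronic, at B3LYP-D3(BJ)/def2-SVP, in the gas phase, counted from the complex of the two partners. 26.5 kcal/mol is the barrier, -29.0 kcal/mol the reaction energy. At the saddle point C2-C5 measures 1.73 Å (bond order 0.64) and C3-O8 measures 2.49 Å (bond order 0.11). At the saddle point the two forming bonds have come 38% of their way on the mean; its class, 251 steps computed alike, has a median of 33%, with eight of ten from 26% to 44%: this step lies inside that span. Halved at the median of their reaction energies, -30.8 kcal/mol, these steps show a median of 28% at the saddle points of the more downhill half and of 39% in the other half: in this class the bonds have come less far at the saddle points of the more downhill steps; this step is of the less downhill half. Beside two other classes computed alike, from the most downhill on, each with its median reaction energy and the median of how far the bonds have come at its saddle points: 233 steps of the kind a 1,3-dipolar cycloaddition of a diazo compound to an alkyne: -44.0 kcal/mol, 27%; this step's own class, 251 steps: -30.8 kcal/mol, 33%; 73 steps of the kind a 1,5-shift of an acyl group between the two oxygens of an enol ester of a 1,3-dicarbonyl compound: +0.3 kcal/mol, 50%. Over the steps of this step's class the bond in C2-C5's place is the further along at the saddle point in 97 of every 100, the one in C3-O8's place in 0; in 3 the two are level or no call can be made; in this step C2-C5 is the further along. Eight of ten or more of the steps of this step's class keep within 11 points of its median; allow for as much on a next step of the class; less far the more downhill that next step is.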